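Could you walk me through this reaction bond by bond, from the two starting molecules to the ring?

Gladly, and we will take it slowly. Start at the reactant end of the path, where every bond is still as drawn. The whole change, with labels on the reacting atoms, is `CC[C:6]#[N+:4][CH2-:9].CC(C)/[CH:3]=[CH:5]\C>>CC[C:6]1=[N:4][CH2:9][C@@H:3](C(C)C)[C@H:5]1C`. As drawn, from left to right, this step is a 1,3-dipolar cycloaddition of a nitrile ylide to an alkene.

Read the left side atom by atom. In the first molecule an ethyl group stands on C6, C6 is joined to N4 by a triple bond as drawn, and N4 is joined to C9, a methylene end. N4 carries the formal positive charge and C9 the formal negative one. In the second molecule C3 and C5 share a double bond; C3 bears an isopropyl group and C5 a methyl group.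

Now the right side. C6 is bonded to C5 and C9 to C3, and those are the two bonds that must form. The ring they close holds five atoms: C6, N4, C9, C3 and C5. The double bond between C3 and C5 is gone from the drawing, so C5-C3 drops to a single bond; C6-N4 drops from a triple to a double bond. The product drawing marks C3 and C5 as stereocentres, and it shows no formal charge on N4 or C9.

Energies come next, and one convention covers them all: unless the sentence names something else, read every energy as electronic energy at B3LYP-D3(BJ)/def2-SVP in the gas phase and every barrier as measured from the complex of the two partners. For the bonds, bond orders are Wiberg bond orders in the IAO basis and charges are IAO charges.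

Now keep your eye on the atom pairs C6 and C5, and C9 and C3. 24% of the way along the stretch of the path in which the bonds change, the electronic energy at B3LYP-D3(BJ)/def2-SVP in the gas phase lies 10.7 kcal/mol above the complex of the two partners; C6-C5 measures 2.54 Å (bond order 0.12), C9-C3 measures 2.78 Å (0.11).

Where does the transition state lie? 40% of the stretch of the path in which the bonds change lies before the transition state. The calculation finds a barrier of 12.5 kcal/mol at B3LYP-D3(BJ)/def2-SVP in the gas phase, in electronic energy, above the complex of the two partners. Beside it stands a barrier of 13.7 kcal/mol at ωB97M-V/def2-TZVP//B3LYP-D3(BJ)/def2-SVP in the gas phase, in electronic energy, above the complex of the two partners.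

How far have C6-C5 and C9-C3 come at that saddle point? Early or late is judged here by the bond orders: on average the two forming bonds have come 25% of their way at the transition state (early under 40%, late over 60%), which makes it early; the place on the way, in per cent of the stretch, is a second measure. And how do C6-C5 and C9-C3 compare there? C6-C5 and C9-C3 are about equally far along at the transition state.

Do C9-C3 and C6-C5 change together or one after the other over the whole stretch? Along the path C9-C3 and C6-C5 change together. Bond by bond, C6-C5 is half changed at 57% of the stretch of the path in which the bonds change, and C9-C3 is half changed at 57% of that stretch. The path runs in one stage.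

Look at C6-C5 and C9-C3 once more. 74% of the way along the stretch of the path in which the bonds change, the electronic energy at B3LYP-D3(BJ)/def2-SVP in the gas phase lies 9.0 kcal/mol below the complex of the two partners; C6-C5 measures 2.00 Å (bond order 0.73), C9-C3 measures 2.04 Å (0.75). From the point at 74% of that stretch the energy has 55.4 kcal/mol yet to fall to the minimum at the product end of the path. The calculation gives the step a -64.4 kcal/mol reaction energy at B3LYP-D3(BJ)/def2-SVP in the gas phase, in electronic energy, between the minima at the two ends of the path. B3LYP-D3(BJ)/def2-SVP puts this step's reaction energy too high: on the same geometries ωB97M-V/def2-TZVP gives -73.2 kcal/mol.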